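Student: Here is the step, `C[C:8](C)=[CH:7]C1OCCO1.C[C:3](=[O:9])[O:6][OH:10]>>C[C:8]1(C)[C@@H:7](C2OCCO2)[O:10]1.C[C:3]([OH:9])=[O:6]`; how does it run, and in what order do the bonds move?

Tutor: Three bonds have to form, C8-O10, C7-O10 and H10-O9, and two have to break, O10-H10 and O10-O6. In the same step C8-C7 drops to a single bond, C3-O9 drops to a single bond and O6-C3 rises to a double bond. Now read the structures. On the alkene side, C8 carries two methyl groups, and C7 carries one hydrogen and the carbon of a five-membered ring with two oxygens. That ring stays as drawn on both sides. In the peracid the chain runs from C3 through O6 to O10, O10 holds H10, and O9 is double-bonded to C3. So O10 passes to C7 and C8, and H10 passes to O9. The product `CC1(C)O[C@@H]1C1OCCO1` holds a three-membered ring of two carbons and one oxygen, and the other product is `CC(=O)O`. The step drawn here, read from left to right, is an epoxidation of an alkene by a peracid (the Prilezhaev reaction).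

Three things stay open from the drawing alone: the height of the climb, the place of the transition state on the path, and the order in which these bonds change.

Now to the numbers: here the level is B3LYP-D3(BJ)/def2-SVP in the gas phase, energies are told in electronic energy and a barrier is measured from the complex of the two partners, save where something else is named. Also, by bond order is meant the Wiberg bond order in the IAO basis, by charge the IAO charge.

Where on the path does the transition state lie? The transition state comes at 34% of the stretch of the path in which the bonds change. Is it early or late by the bonds? Early or late is judged here by the bond orders: on average the several forming and breaking bonds have come 25% of their way at the transition state (early under 40%, late over 60%), which makes it early; the place on the way, in per cent of the stretch, is a second measure. How high does the path climb to reach it? The calculation gives a 17.5 kcal/mol barrier above the complex of the two partners, in electronic energy at B3LYP-D3(BJ)/def2-SVP in the gas phase. Beside it stands a 26.6 kcal/mol barrier above the complex of the two partners, in electronic energy at ωB97M-V/def2-TZVP//B3LYP-D3(BJ)/def2-SVP in the gas phase.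

Keep your eye on O10, on its distances to C7, C8 and O6, and on H10 as well. 34% of the way along the stretch of the path in which the bonds change, the electronic energy at B3LYP-D3(BJ)/def2-SVP in the gas phase lies 17.5 kcal/mol above the complex of the two partners; C8-O10 measures 2.24 Å (bond order 0.21), C7-O10 measures 2.02 Å (0.33), H10-O9 measures 1.72 Å (0.12), O10-H10 measures 1.00 Å (0.73), O10-O6 measures 1.83 Å (0.51).

Of the bonds around O10, which have moved further at the transition state? At the transition state, C8-O10 is less advanced than O10-O6, and C7-O10 is further along than O10-H10 at the transition state.

Do C7-O10, C8-O10 and O10-O6 change together or one after the other? Along the path O10-O6 changes before C8-O10, and along the path C8-O10 lags behind C7-O10. Along the path O10-H10 lags behind O10-O6. As for O10-H10 and H10-O9, along the path H10-O9 and O10-H10 change together. The path runs in one stage.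

Now follow H10 between O10 and O9. 99% of the way along the stretch of the path in which the bonds change, the electronic energy at B3LYP-D3(BJ)/def2-SVP in the gas phase lies 31.1 kcal/mol below the complex of the two partners; C8-O10 measures 1.71 Å (bond order 0.75), C7-O10 measures 1.43 Å (0.93), H10-O9 measures 1.03 Å (0.68), O10-H10 measures 1.61 Å (0.16), O10-O6 measures 2.39 Å (0.01). The point at 99% of that stretch is not the path's end: its energy stands 23.8 kcal/mol above the minimum at the product end of the path. The step shows a reaction energy that comes to -54.9 kcal/mol between the minima at the two ends of the path, in electronic energy at B3LYP-D3(BJ)/def2-SVP in the gas phase.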